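How high is the barrier for `C[C:5]([N+](=O)[O-])=[CH2:3].O=[N+]([O-])c1cccc([C:7](=[O:2])[O:1][OH:6])c1>>C[C@@:5]1([N+](=O)[O-])[CH2:3][O:6]1.O=[N+]([O-])c1cccc([C:7]([OH:2])=[O:1])c1`, and what does its transition state look like?

At first sight of these structures, the forecaster reasoned that the nitro group on C5 would pull electron density out of the double bond. Let us keep that thought in mind and read the drawing with care. As drawn, from left to right, this step is an epoxidation of an alkene by a peracid (the Prilezhaev reaction). To name the players, partner A is `[CH2:3]=[C:5](C)[N+](=O)[O-]`, which bears C3 and C5, and partner B is `[O:2]=[C:7]([O:1][OH:6])c1cccc([N+](=O)[O-])c1`, which bears O1, O2, O6, C7 and H6.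

In partner A, C5 carries the methyl group and the nitro group, and C3 is the methylene end of the double bond. In partner B, C7 carries O2 as its carbonyl oxygen, O1 links C7 to O6, and O6 bears H6. Now follow the atoms from left to right. C3-O6 and C5-O6 form, and C3-C5 drops to a single bond. O6-O1 and O6-H6 break, and H6-O2 forms. On the acid side, O1-C7 rises to a double bond and C7-O2 drops to a single bond. The epoxide drawn on the right is a three-membered ring.

Back to the forecast. The forecaster argued that the nitro group on C5 should raise the barrier, because the peracid oxygen would act as an electrophile toward the alkene. It reasoned that the nitro group on the aromatic ring should make the peracid a stronger oxygen donor and lower the barrier somewhat. It judged that this second effect would be too weak to cancel the first. For the geometry, the forecaster expected O6 to lean toward C3, so C5-O6 should be a long contact. It reasoned that the proton relay should be well under way, with H6 already close to O2. The forecaster concluded that the transition state should be central, with O6-O1 stretched and the new carbon-oxygen bonds still long.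

Now let us turn to the calculation. One convention comes before any energy: unless the sentence names something else, read every energy as electronic energy at ωB97M-V/def2-TZVP on geometries from B3LYP-D3(BJ)/def2-SVP in the gas phase and every barrier as measured from the separated molecules. Across the whole step, the calculation gives a reaction energy of -51.1 kcal/mol in electronic energy between the separate, relaxed molecules of the two sides at ωB97M-V/def2-TZVP//B3LYP-D3(BJ)/def2-SVP in the gas phase.

So how high is the climb? Keeping the structures of the saddle point and of the minima on both sides as B3LYP-D3(BJ)/def2-SVP gave them, the barrier in electronic energy above the separated molecules in the gas phase is 15.1 kcal/mol at B3LYP-D3(BJ)/def2-SVP, 16.9 kcal/mol at B3LYP-D3(BJ)/def2-TZVP, 28.4 kcal/mol at M06-2X/6-31G(d), 26.4 kcal/mol at ωB97X-D/def2-TZVP and 26.4 kcal/mol at ωB97M-V/def2-TZVP. The blind forecast of 22.0 kcal/mol for the barrier in electronic energy above the separated molecules at ωB97M-V/def2-TZVP//B3LYP-D3(BJ)/def2-SVP in the gas phase proved 4.4 kcal/mol too low.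

On the side of the partners, the electronic distortion energy of partner A at B3LYP-D3(BJ)/def2-SVP in the gas phase, 1.8 kcal/mol, is smaller than that of partner B, 27.6 kcal/mol. Set against this stands an electronic interaction energy of -14.4 kcal/mol between the two distorted partners at the transition state at B3LYP-D3(BJ)/def2-SVP in the gas phase.

Next, let us look at the saddle point itself, which has a single imaginary frequency of 480i cm-1. Around O6, the optimised structure has a C3-O6 distance of 1.93 Å at the transition state and a C5-O6 distance of 2.13 Å. The forecast of 2.25 Å for C5-O6 proved 0.12 Å too long, which counts as a hit.

Over on the acid, we find an H6-O2 distance of 1.57 Å. The forecast of 1.25 Å for H6-O2 proved 0.32 Å too short.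

The two bonds that break started from an O6-H6 distance of 0.98 Å at the reactant end of the path and an O6-O1 distance of 1.42 Å. At the saddle point they stand at an O6-H6 distance of 1.02 Å at the transition state and an O6-O1 distance of 1.83 Å.

That leaves the question of how far each bond has come. To fix the terms, the bond orders are of Wiberg's kind, in the IAO basis and the charges are IAO charges, at B3LYP-D3(BJ)/def2-SVP. Between the partners, partner A has given up 0.28 e of charge at the transition state. Among the bonds to O6's carbon partners and the peroxide link, C3-O6 has made 43% of its change in bond order at the transition state, and C5-O6 has made 28% of its change in bond order, while O6-O1 has made 47% of its change in bond order. At the hydrogen, H6-O2 has made 24% of its change in bond order, and O6-H6 has made 15% of its change in bond order. Over the whole set, the several forming and breaking bonds have made 31% of their change in bond order on average. The blind forecast that the transition state would be central does not hold: this is an early transition state.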